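The carbonyl carbon at the centre of this reaction carries a trimethylsilyl group on one side and an acetoxymethyl group on the other: `CC(=O)OC[C:5](=[O:8])[Si:1](C)(C)C>>CC(=O)OC[C:5][O:8][Si:1](C)(C)C`. In the starting material, C5 is the carbonyl carbon, O8 is its oxygen, and Si1 is the silicon, which bears three methyl groups besides C5. C5 has three neighbours: O8 through a double bond, Si1 through a single bond, and a methylene carbon with two hydrogens. That methylene carbon is joined to the ester oxygen of an acetate group, which puts the ester next to the reacting centre but outside the bonds that change. Neither structure carries a formal charge, and one molecule goes in and one isomer comes out, with no second partner. In the step, the silicon moves from carbon to oxygen across the carbonyl: Si1-O8 forms, Si1-C5 breaks, and C5-O8 drops to a single bond. The product is a carbene, in which O8 now bears the silicon and C5 has just two neighbours, O8 and the methylene carbon. We have computed 48 reactions of this reaction's class ourselves and counted them into a card (a summary in numbers, counted over reactions of one class); as drawn, each of them is a 1,2-shift of silicon from carbon to oxygen in an acylsilane; without exception they start from an acylsilane with three hydrogens or three methyl groups on silicon, or an acetylsilane with two hydrogens and a carbon group on silicon. A barrier counts from the minimum at the reactant end of the path; all energies are electronic, at ωB97M-V/def2-TZVP//B3LYP-D3(BJ)/def2-SVP in the gas phase. Half of the card's barriers lie under 29.3 kcal/mol, half over it; the middle eight tenths reach from 27.7 kcal/mol to 30.5 kcal/mol. The card checks itself: one member is left out and estimated by the median of the rest, and so each in turn; the mean miss is 0.9 kcal/mol, and 85% of the members are met within two kcal/mol. For this reaction the estimate, the median of the other members, is 29.3 kcal/mol. Calculated, this reaction's barrier is 30.4 kcal/mol. The range of eight in ten of the card's barriers has this one at its upper edge, within 0.1 kcal/mol of that end. The estimate missed by 1.1 kcal/mol, too low; that is about as large as the card's mean error of 0.9 kcal/mol. At the saddle point, eight of ten of the card's reactions show Si1-O8 at 1.81 Å to 1.89 Å; estimate 1.84 Å, calculation 1.89 Å; eight of ten of the card's reactions show Si1-C5 at 2.04 Å to 2.09 Å; estimate 2.06 Å, calculation 2.06 Å.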